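A: Start from the drawings. In `C/[N:2]=[C:4](N)\[C:1](N)=[CH:8]/C>>C[N:2]1[C:4](N)=[C:1](N)[CH:8]1C` the chain runs N2, C4, C1, C8. N2 and C8 each carry a methyl group, C4 carries an amino group, and C1 carries a second amino group.
B: And the partner?
A: `C/[N:2]=[C:4](N)\[CH:1]=[CH:8]/C` is the same chain with a hydrogen on C1. C8-N2 forms, and a ring of four atoms closes.
B: C1 gets no new bond, then. It sits next to C8, which does. What would one expect from that?
A: The forecaster reasoned that two amino groups should hold the open chain of the amino member flat and stabilized. It thought that this delocalization would be given up on closing, and that the C1 amino group and the C8 methyl group would be pushed toward each other.
B: Any help from the amino group?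
A: The forecaster thought its electronic push onto C8 might ease the approach to N2, but it expected the costs to outweigh that.
B: How high are the climbs?
A: A convention before any energy: barriers are counted from the minimum at the reactant end of the path; unless something else is named they are given in electronic energy, in the gas phase, at ωB97M-V/def2-TZVP//B3LYP-D3(BJ)/def2-SVP. On that footing the calculation gives that the barrier in electronic energy above the minimum at the reactant end of the path at ωB97M-V/def2-TZVP//B3LYP-D3(BJ)/def2-SVP in the gas phase of the amino member and that of the hydrogen member lie 0.4 kcal/mol apart, which counts as about the same.
B: On the ranking, then?
A: There the blind forecast that the hydrogen member would have the lower barrier does not hold: the barrier in electronic energy above the minimum at the reactant end of the path at ωB97M-V/def2-TZVP//B3LYP-D3(BJ)/def2-SVP in the gas phase for the hydrogen member, 62.9 kcal/mol, and that for the amino member, 63.3 kcal/mol, are about the same.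
B: Now the saddle points. The changed group neighbours C8. How far has C8-N2 come?
A: One more convention: charges are IAO charges and bond orders are Wiberg bond orders in the IAO basis, at B3LYP-D3(BJ)/def2-SVP. By the calculation, the share of its change in bond order that C8-N2 has made at the transition state of the hydrogen member, 53%, and that at the transition state of the amino member, 55%, are about the same.
B: And the position along the path?
A: The calculation finds that the transition state is central in both members.
B: What charge sits on C8 itself?
A: In the calculation, the charge on C8 at the transition state of the amino member, -0.07 e, is more negative than that at the transition state of the hydrogen member, 0.00 e.
B: And on the nitrogen end?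
A: The calculation puts -0.35 e on N2 at the transition state of the amino member, against -0.37 e on N2 at the transition state of the hydrogen member.
B: Where does each step end?
A: According to the calculation, the reaction energy in electronic energy between the minima at the two ends of the path at ωB97M-V/def2-TZVP//B3LYP-D3(BJ)/def2-SVP in the gas phase for the hydrogen member, 17.7 kcal/mol, is lower than that for the amino member, 20.6 kcal/mol.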